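`N#Cc1ccc([C:3]#[N+:7][N-:9][C:8](c2ccccc2)=[O:1])cc1`

How high is the barrier when this open chain closes to a ring, and how far does that number differ from one calculation to the next?

Let us start with what the drawing gives us. At one end of the chain stands C3, a carbon that carries a benzene ring with a cyano group para to the point of attachment. Next to C3 comes N7, joined to it by a triple bond and bearing a formal positive charge. N7 is joined to N9, which bears a formal negative charge. N9 is bonded to C8, the carbon of a carbonyl group, and C8 also carries a phenyl ring. O1 is the carbonyl oxygen, at the other end of the chain. Here is the whole change, reactant on the left and product on the right: `N#Cc1ccc([C:3]#[N+:7][N-:9][C:8](c2ccccc2)=[O:1])cc1>>N#Cc1ccc(-[c:3]2[n:7][n:9][c:8](-c3ccccc3)[o:1]2)cc1`.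

Now count along the chain from the carbonyl oxygen to the carbon that bears the cyanophenyl ring: five atoms in a row, so a bond between the two ends closes a five-membered ring. The product has that ring, an oxadiazole with one oxygen, two nitrogens and two carbons, and the two aryl rings stay on it as substituents. No atom enters or leaves, so reactant and product are isomers.

Let us take the bonds one at a time. C3-O1 forms, and it is the one new bond. C8-O1, the carbonyl double bond, drops to a single bond. N9-C8, single as drawn in the reactant, gains double-bond character. C3-N7 drops from a triple bond to a ring bond. The two nitrogens stay bonded to each other, and the formal charges on N7 and N9 are gone from the product as drawn. The cyano group and the phenyl ring take no part in these changes. The question now is how high the barrier to this closure stands.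

Energies are electronic, at B3LYP-D3(BJ)/def2-SVP; the barrier is counted from the minimum at the reactant end of the path; each number in a solvent rests on single points at the gas-phase geometries and is set against the gas phase; 0.5 kcal/mol or less counts as about the same. The calculation finds a barrier of 6.2 kcal/mol in the gas phase. With the conductor-like model, acetonitrile raises the barrier by 1.7 kcal/mol; toluene raises it by 0.9 kcal/mol. With SMD, acetonitrile raises the barrier by 1.9 kcal/mol; toluene raises it by 1.5 kcal/mol. The two continuum models part most for toluene: SMD gives a barrier 0.6 kcal/mol higher than the conductor-like model. The charges are IAO charges. The labelled atoms are, as drawn, C3 bearing the cyanophenyl ring, the two chain nitrogens N7 and N9, C8 bearing the phenyl ring, and the carbonyl oxygen O1; at them C3-O1 forms, C8-O1 drops to a single bond, N9-C8 gains double-bond character and C3-N7 drops from a triple bond to a ring bond. At the transition state the labelled atoms bear about as much charge, signs aside, as at the reactant end of the path. Of every 100 steps computed alike whose labelled atoms bear about as much charge, signs aside, at the transition state, acetonitrile in the conductor-like model lowers the barrier in 46, leaves it about the same in 36 and raises it in 18: this step is one of the 18 with the higher barrier; in SMD acetonitrile raises this step's barrier.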